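`N#CC[N:5]=[N+:2]=[N-:6].Brc1ccc(C[C:4]#[CH:9])cc1>>N#CC[n:5]1[n:2][n:6][cH:9][c:4]1Cc1ccc(Br)cc1`

`CS(=O)(=O)[N:5]=[N+:2]=[N-:6].Brc1ccc(C[C:4]#[CH:9])cc1>>CS(=O)(=O)[n:5]1[n:2][n:6][cH:9][c:4]1Cc1ccc(Br)cc1`

Taken from left to right as drawn, each of the two reactions is a 1,3-dipolar cycloaddition of an azide to an alkyne.

One group is swapped between the two drawings, and it hangs on N5: the cyanomethyl member has a cyanomethyl group there, the methylsulfonyl member a methylsulfonyl group. On the left of each reaction stand two molecules. One is the organic azide, a chain of three nitrogens, N5, N2 and N6, with a plus charge on N2 and a minus charge on N6. The other is a terminal alkyne: C9 carries the hydrogen, and C4 carries a methylene link to a bromophenyl ring. On the right of each reaction stands one molecule, built around a five-membered ring of N5, N2, N6, C9 and C4. Two bonds form, the same two in both members: N5-C4 and N6-C9. No pair of atoms joined on the left comes apart on the right, so nothing breaks. The triple bond C4-C9 of the alkyne is a ring bond on the right, and the charges on N2 and N6 are gone. The changed group sits directly on N5 on each side, and N5 is an atom whose bonds change. In the cyanomethyl member a methylene carbon is bonded to N5, and that carbon carries the cyano group. In the methylsulfonyl member the sulfur is bonded to N5, and it carries two oxygens and a methyl group. On the right, N5 is a ring atom next to C4.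

Right-hand side less left-hand side, taken between the separate, relaxed molecules of the two sides: that is either member's reaction energy; structures are not part of the comparison: reactants and products are those optimised at B3LYP-D3(BJ)/def2-SVP for both levels; neither the kind of energy nor the medium changes: each number is an electronic reaction energy in the gas phase; which member has the lower, that is the more negative, reaction energy is said only for differences above 1.0 kcal/mol.

At B3LYP-D3(BJ)/def2-SVP the reaction energy of the cyanomethyl member is -78.4 kcal/mol and that of the methylsulfonyl member -71.4 kcal/mol: a difference of 7.0 kcal/mol, and the cyanomethyl member lies lower.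

The cyanomethyl member's reaction energy at B3LYP-D3(BJ)/def2-TZVP amounts to -69.7 kcal/mol, the methylsulfonyl member's to -61.4 kcal/mol; the cyanomethyl member's reaction energy is the lower of the two, by 8.3 kcal/mol.

Run the methylsulfonyl member's reaction forwards and the cyanomethyl member's backwards, on paper: the energy of that exchange is the methylsulfonyl member's reaction energy less the cyanomethyl member's.

The cyanomethyl member's reaction energy shifts by +8.7 kcal/mol between B3LYP-D3(BJ)/def2-SVP and B3LYP-D3(BJ)/def2-TZVP; the methylsulfonyl member's shifts by +10.0 kcal/mol; the difference was +7.0 kcal/mol and becomes +8.3 kcal/mol: a change of 1.3 kcal/mol.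

For 697 counted pairs from 504 reactions of the class, 0.5 kcal/mol is the median size of a difference's change, 8.3 kcal/mol that of a reaction energy's shift; in eight pairs out of ten the change is 0.9 kcal/mol or less; for the 438 pairs that can be ranked at B3LYP-D3(BJ)/def2-SVP, the ranking at B3LYP-D3(BJ)/def2-TZVP is the same in 390, reversed in none and too close to call in 48; this pair was itself counted for the class.

For a pair of the class that was not counted, take the difference at B3LYP-D3(BJ)/def2-TZVP to be its value at B3LYP-D3(BJ)/def2-SVP: within 0.9 kcal/mol of that value eight times out of ten; in 390 of the 438 ranked pairs the lower member stays the same; for a single reaction energy the median shift is 8.3 kcal/mol: at least twice a difference's 0.5 kcal/mol; the counts compare one setting with the other and give no verdict on either level.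

Carried over unchanged, this pair's difference would be off by 1.3 kcal/mol, outside the 0.9 kcal/mol allowed; at B3LYP-D3(BJ)/def2-SVP as at B3LYP-D3(BJ)/def2-TZVP, the lower reaction energy belongs to the cyanomethyl member.

How often such an estimate holds was counted on some computed cases of the class; for further cases it may hold less often.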